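The bonds to be made and broken are read off this drawing: `[N-:1]=[N+:4]=[O:9].c1cncc([C:3]#[CH:5])c1>>c1cncc(-[c:3]2[n:1][n:4][o:9][cH:5]2)c1`. As drawn, from left to right, this step is a 1,3-dipolar cycloaddition of nitrous oxide to an alkyne. Two bonds have to be made, O9-C5 and N1-C3, and the drawing shows no atom leaving either molecule. Nitrous oxide, `[N-:1]=[N+:4]=[O:9]`, is a chain of three atoms. N1 at one end carries the formal negative charge, N4 in the middle carries the formal positive charge, and O9 stands at the other end, with double bonds drawn along the chain. The alkyne, `[CH:5]#[C:3]c1cccnc1`, is an ethynyl group on a pyridine ring. C5 is its terminal carbon and bears a hydrogen. C3 is its inner carbon and is bonded to the ring carbon separated from the ring nitrogen by one carbon. O9-N4, drawn double in nitrous oxide, drops to a single bond. C5-C3 is drawn as a triple bond in the alkyne and is a ring bond in the product. At the saddle point the reacting atoms form a ring of five atoms. The product has a new five-membered ring of two carbons, two nitrogens and one oxygen, with no formal charge on N1 or N4: C3 now bears N1 and the pyridine ring, and C5 bears O9 and its hydrogen. The two barriers are taken from the separated molecules; one level serves throughout, B3LYP-D3(BJ)/def2-SVP, for geometries and harmonic frequencies too; free energies are for ideal gases at 1 atm each, 298.15 K; in this class two molecules meet at the saddle point. The Gibbs free energy of activation is the electronic barrier plus the changes in zero-point energy and thermal enthalpy, plus the entropy term, which is minus the temperature times the change in entropy. This step's barrier goes from 24.1 kcal/mol in electronic energy to 34.7 kcal/mol in free energy: by +10.6 kcal/mol. Taken alone the entropy term amounts to +10.5 kcal/mol; joining two freely moving molecules into one unit at the saddle point trades translation and rotation for vibration. Over 119 counted steps of the class: a median correction of +11.0 kcal/mol, +10.5 kcal/mol to +12.3 kcal/mol for four in five; this step's correction lies inside that range. The rule to carry over: electronic barrier plus 11.0 kcal/mol gives the barrier in free energy, within 1.3 kcal/mol for at least four in five counted steps. Applied here the rule yields 35.1 kcal/mol, the calculation 34.7 kcal/mol; that leaves 0.4 kcal/mol, which is inside the margin.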